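`F[C:3]1=[CH:8][C@H:9]2O[C@@H:4]1[CH:6]=[CH:2]2`

What does putting a (trimethylsilyl)methyl group in place of the fluoro group on C3 do to this fragmentation?

Start with the bonds. The step is `F[C:3]1=[CH:8][C@H:9]2O[C@@H:4]1[CH:6]=[CH:2]2>>F[C:3]#[CH:8].o1[cH:9][cH:2][cH:6][cH:4]1`, and nothing new is joined: C9-C8 and C4-C3 break. C9-C2 rises to a double bond, C6-C4 rises to a double bond, and C2-C6 drops to a single bond. C3-C8, a double bond as drawn in the bicycle, ends as the triple bond of the departing fragment.

Now the change. The fluoro member is `F[C:3]1=[CH:8][C@@H:9]2[CH:2]=[CH:6][C@H:4]1O2`, and the (trimethylsilyl)methyl member is `C[Si](C)(C)C[C:3]1=[CH:8][C@@H:9]2[CH:2]=[CH:6][C@H:4]1O2`. The group stands on C3, an atom that loses a bond in this very step. That leaves several questions open. How high is the barrier in each member? How do the two breaking bonds share the work? What charge sits on the two carbons that leave as the fragment?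

For the energies, barriers are counted from the reactant at its lowest located minimum; unless something else is named they are given in electronic energy, in the gas phase, at ωB97M-V/def2-TZVP//B3LYP-D3(BJ)/def2-SVP. In the calculation, from the fluoro member to the (trimethylsilyl)methyl member the barrier in electronic energy above the reactant at its lowest located minimum at ωB97M-V/def2-TZVP//B3LYP-D3(BJ)/def2-SVP in the gas phase goes down by 9.2 kcal/mol, from 50.0 kcal/mol to 40.8 kcal/mol.

Now look at each transition state. The bond orders are of Wiberg's kind, in the IAO basis and the charges are IAO charges, at B3LYP-D3(BJ)/def2-SVP. The group sits on C3. The bond to ask about now is C4-C3, beside C9-C8. How far has each come? At the transition state of the fluoro member, C9-C8 is further along than C4-C3. And how evenly do the bonds change in each member? The synchronicity at the transition state of the (trimethylsilyl)methyl member, 0.95, is larger than that at the transition state of the fluoro member, 0.88. Across the pair, the two members are about the same in the mean share of their change in bond order that the two breaking bonds have made, the charge on C9 and the charge on C4, all at the transition state.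

Where does the step end? For the two sides of the reaction, the reaction energy in electronic energy between the separate, relaxed molecules of the two sides at ωB97M-V/def2-TZVP//B3LYP-D3(BJ)/def2-SVP in the gas phase for the fluoro member, 26.9 kcal/mol, is higher than that for the (trimethylsilyl)methyl member, 12.4 kcal/mol. Taking the two barriers once more, the barrier in electronic energy above the reactant at its lowest located minimum at B3LYP-D3(BJ)/def2-SVP in the gas phase for the fluoro member, 43.5 kcal/mol, is higher than that for the (trimethylsilyl)methyl member, 35.4 kcal/mol.

Now the charges on the fragment. C3 carries the group, and the charge on C3 at the transition state of the fluoro member, 0.21 e, is more positive than that at the transition state of the (trimethylsilyl)methyl member, -0.04 e. C8 is its partner in the bond that ends as the triple bond, and in the calculation the charge on C8 at the transition state of the (trimethylsilyl)methyl member, -0.26 e, is more positive than that at the transition state of the fluoro member, -0.33 e.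

Does the charge on C8 at the transition state go along with the barrier here?

In this pair the lower barrier in electronic energy above the reactant at its lowest located minimum at ωB97M-V/def2-TZVP//B3LYP-D3(BJ)/def2-SVP in the gas phase goes with the less negative charge on C8 at the transition state.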